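I start with what is drawn. The step is `c1ccc([C:5]#[N+:4][S-:6])cc1.C/[CH:2]=[CH:3]/CC#N>>C[C@@H:2]1[C:5](c2ccccc2)=[N:4][S:6][C@H:3]1CC#N`. In the partner on the left, C5 carries a phenyl ring and is bonded to N4 by a triple bond. N4 bears a formal plus charge. S6 is bonded to N4 alone and bears a formal minus charge. So C5, N4 and S6 make a chain of three atoms with the phenyl ring on one end. In the other partner, C2 and C3 share a double bond. C2 carries a methyl group and one hydrogen. C3 carries one hydrogen and a methylene group, and that methylene group carries the cyano group. The cyano group stands outside the reacting atoms, and it is drawn unchanged on the right.

As drawn, from left to right, this step is a 1,3-dipolar cycloaddition of a nitrile sulfide to an alkene.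

Now the bonds. Two bonds form: C5-C2 and S6-C3. C2-C3 drops to a single bond. C5-N4 is drawn triple on the left and double on the right. The right side holds a five-membered ring with nitrogen and sulfur as neighbours in it. C2 sits beside C5 in that ring, and C3 sits beside S6. C5 keeps its phenyl ring there, C2 its methyl group, C3 its methylene group. C2 and C3 are drawn as stereocentres on the right.

The drawing gives me the bonds and nothing on heights. I turn to the calculation. What follows is electronic energy at B3LYP-D3(BJ)/def2-SVP in the gas phase, with each barrier counted from the complex of the two partners, wherever nothing else is named. The charges are IAO charges and the bond orders are of Wiberg's kind, in the IAO basis.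

I walk the path from the reactant end. Two pairs of atoms carry the story: C5 with C2, and S6 with C3. I put my eye on those two pairs. At 26% of the stretch of the path in which the bonds change, the electronic energy at B3LYP-D3(BJ)/def2-SVP in the gas phase is 14.1 kcal/mol above the complex of the two partners, with C5-C2 at 2.33 Å (bond order 0.18), S6-C3 at 2.76 Å (0.17).

I commit to the saddle point next. Where does the transition state lie? The transition state lies at 38% of the stretch of the path in which the bonds change. How high does it stand? The calculation finds a 15.6 kcal/mol barrier in electronic energy above the complex of the two partners at B3LYP-D3(BJ)/def2-SVP in the gas phase. Beside it stands a 17.6 kcal/mol barrier in electronic energy above the complex of the two partners at ωB97M-V/def2-TZVP//B3LYP-D3(BJ)/def2-SVP in the gas phase.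

How far have the two forming bonds come at that saddle point? Early or late is judged here by the bond orders: on average the two forming bonds have come 32% of their way at the transition state (early under 40%, late over 60%), which makes it early; the place on the way, in per cent of the stretch, is a second measure. The path runs in one stage.

I stay with C5-C2 and S6-C3 and look at those two bonds once more. At 100% of the stretch of the path in which the bonds change, the electronic energy at B3LYP-D3(BJ)/def2-SVP in the gas phase is 20.0 kcal/mol below the complex of the two partners, with C5-C2 at 1.56 Å (bond order 0.95), S6-C3 at 2.09 Å (0.87). The path goes on beyond the point at 100% of that stretch: the energy there is still 11.1 kcal/mol above the minimum at the product end of the path. The whole step comes out with a -31.1 kcal/mol reaction energy in electronic energy between the minima at the two ends of the path at B3LYP-D3(BJ)/def2-SVP in the gas phase. With the geometries unchanged, a better level, ωB97M-V/def2-TZVP, gives this step a reaction energy of -41.0 kcal/mol.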